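On seeing the structures, the forecaster thought of a nitrogen that moves across a carbon frame. What can be read off the drawings without any number? The reactant `C1[CH:8]=[CH:6][C:1](=[O:2])[NH:3]1` is a five-membered ring in which N3 is bonded to the carbonyl carbon C1, and C1 is joined through C6 to C8. In the product `C1[C@H:8]([CH:6]=[C:1]=[O:2])[NH:3]1` the nitrogen sits in a three-membered ring, and C8 carries a side chain that runs through C6 and C1 to O2. So C1-N3 breaks and N3-C8 forms. The reacting atoms N3, C1, C6 and C8 make a ring of four atoms at the transition state.

What did the forecaster make of this? The forecaster reasoned that the reactant ring is a comfortable place for the nitrogen, whose lone pair has the carbonyl group as a partner. It reasoned that the product gives this up for a small ring and a cumulated carbonyl group, so the step should cost a great deal of energy. From that cost the forecaster inferred a late transition state. The nitrogen would have to leave C1 for the larger part and come close to C8 before the new side chain could take shape. The forecaster expected the breaking bond to be stretched beyond a normal single bond, and it expected the forming bond to be the shorter of the two. The forecaster argued that nearly the whole price of the product would be due at the saddle point, so the barrier should be very high.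

What has to be known to test this? The geometry comes up at once. The calculation gives a saddle point with a single imaginary frequency of 754i cm-1, and along the path the bonds change in one stage. How do the two distances stand to each other there? By the calculation, C1-N3 at the transition state, 1.73 Å, is shorter than N3-C8, 1.83 Å. So the guess that the forming bond would be the shorter of the two does not hold. For reference, the calculation puts C1-N3 at 1.38 Å at the reactant end of the path, and it puts N3-C8 at 1.46 Å at the product end of the path.

Distances alone do not tell how much bonding is left, so bond orders are needed; the charges are IAO charges and the bond orders are of Wiberg's kind, in the IAO basis, at B3LYP-D3(BJ)/def2-SVP. The calculation finds N3-C8 with a bond order of 0.61 at the transition state and C1-N3 with a bond order of 0.61. Counted against the two ends of the path, N3-C8 has covered 60% of the way to its product bond order, and C1-N3 has covered 48% of the way to its product bond order. What of the carbon chain that has to become the side chain? There the calculation shows C8-C6 with a bond order of 1.19, C1-C6 with a bond order of 1.40 and O2-C1 with a bond order of 1.81. Which of the two bonds carries the motion across the top? In the calculated mode, of the stretching of the two forming and breaking bonds in the imaginary mode, N3-C8 makes up 83%.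

Does charge pile up anywhere on the way? The calculation has N3 with a charge of -0.34 e at the reactant end of the path and N3 with a charge of -0.35 e at the transition state. At the carbon that receives the nitrogen it has C8 with a charge of -0.12 e at the reactant end of the path and C8 with a charge of 0.04 e at the transition state.

Now the energies, which need a convention: unless something else is named, an energy here is an electronic energy at ωB97M-V/def2-TZVP on geometries from B3LYP-D3(BJ)/def2-SVP in the gas phase, and a barrier is counted from the minimum at the reactant end of the path. How high is the product end? The calculation gives a reaction energy of 47.5 kcal/mol in electronic energy between the minima at the two ends of the path at ωB97M-V/def2-TZVP//B3LYP-D3(BJ)/def2-SVP in the gas phase. How high is the top, and does the answer hang on the functional? According to the calculation, on this one geometry the barrier in electronic energy above the minimum at the reactant end of the path in the gas phase comes to 83.1 kcal/mol at B3LYP-D3(BJ)/def2-SVP, 83.1 kcal/mol at M06-2X/def2-TZVP and 82.8 kcal/mol at ωB97M-V/def2-TZVP.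

The guesses can now be taken one by one. On the forming bond, the blind forecast of 1.95 Å for N3-C8 at the transition state came out 0.12 Å too long, which counts as a hit. On the breaking bond, the forecast of 2.15 Å for C1-N3 came out 0.42 Å too long. On the place of the saddle point along the path, the blind forecast that the transition state would be late does not hold: the transition state is central. On the height of the climb, the blind forecast of 58.0 kcal/mol for the barrier in electronic energy above the minimum at the reactant end of the path at ωB97M-V/def2-TZVP//B3LYP-D3(BJ)/def2-SVP in the gas phase came out 24.8 kcal/mol too low.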